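`CC(C)OC(=O)[CH:5]=[CH2:1].C[C:3](=[O:7])[O:9][OH:6]`

Three bonds have to be made here, C1-O6, C5-O6 and H6-O7, and two have to be broken, O6-H6 and O6-O9. The alkene partner is the acrylate ester `CC(C)OC(=O)[CH:5]=[CH2:1]`, where C1 is the methylene end and C5 carries the isopropyl ester group. The oxidant is the peracid `C[C:3](=[O:7])[O:9][OH:6]`. Its outer oxygen O6 holds the hydrogen H6 and is tied through O9 to the carbonyl carbon C3, which has O7 as its carbonyl oxygen.

O6 ends up bridging C1 and C5, so a three-membered ring closes and C1-C5 drops to a single bond. That gives the epoxide `CC(C)OC(=O)[C@@H:5]1[CH2:1][O:6]1`. H6 leaves O6 and lands on O7. In the acid that is left, `C[C:3](=[O:9])[OH:7]`, C3-O7 drops to a single bond and O9-C3 rises to a double bond, so the two oxygens on C3 have swapped roles. All of this is drawn as one step, and the calculation finds its saddle point with the ester carbonyl group s-cis to the reacting C1-C5 double bond.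

For someone planning the oxidation, what counts is the height of the barrier, and a barrier always belongs to some method. A word on the bookkeeping: barriers are counted from the separated molecules; unless something else is named they are given in electronic energy, in the gas phase, at B3LYP-D3(BJ)/def2-SVP. That is also the level at which the saddle point and the minima on both sides were optimised; every other level is a single point on those structures. How does the number change when the level is changed? Which way does each change go, and by how much?

Start with the other hybrid in the same basis set: going from B3LYP-D3(BJ)/def2-SVP to PBE0-D3(BJ)/def2-SVP//B3LYP-D3(BJ)/def2-SVP, in electronic energy in the gas phase, raises the barrier, counted from the separated molecules, by 3.2 kcal/mol. With the triple-zeta basis set, going from B3LYP-D3(BJ)/def2-SVP to PBE0-D3(BJ)/def2-TZVP//B3LYP-D3(BJ)/def2-SVP, in electronic energy in the gas phase, raises the barrier, counted from the separated molecules, by 4.4 kcal/mol.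

Next come the three range-separated levels. Going from B3LYP-D3(BJ)/def2-SVP to ωB97X-D/def2-SVP//B3LYP-D3(BJ)/def2-SVP, in electronic energy in the gas phase, raises the barrier, counted from the separated molecules, by 10.3 kcal/mol. Going from B3LYP-D3(BJ)/def2-SVP to ωB97X-D/def2-TZVP//B3LYP-D3(BJ)/def2-SVP, in electronic energy in the gas phase, raises the barrier, counted from the separated molecules, by 11.5 kcal/mol. For the remaining basis set of this family, going from B3LYP-D3(BJ)/def2-SVP to ωB97X-D/6-311+G(d,p)//B3LYP-D3(BJ)/def2-SVP, in electronic energy in the gas phase, raises the barrier, counted from the separated molecules, by 9.1 kcal/mol.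

Now the heights themselves, for the transfer of O6 to the alkene: keeping the structures of the saddle point and of the minima on both sides as B3LYP-D3(BJ)/def2-SVP gave them, the barrier in electronic energy above the separated molecules in the gas phase is 16.0 kcal/mol at B3LYP-D3(BJ)/def2-SVP, 19.2 kcal/mol at PBE0-D3(BJ)/def2-SVP, 20.4 kcal/mol at PBE0-D3(BJ)/def2-TZVP, 25.1 kcal/mol at ωB97X-D/6-311+G(d,p), 26.4 kcal/mol at ωB97X-D/def2-SVP and 27.6 kcal/mol at ωB97X-D/def2-TZVP.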